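In `CC[N:2]=[N+:9]=[N-:1].CS(=O)(=O)/[CH:8]=[CH:7]/C>>CC[N:2]1[N:9]=[N:1][C@H:7](C)[C@H:8]1S(C)(=O)=O`, the azide carries an ethyl group on N2, while N1 is its free end and N9 stands between them. On the alkene, C8 bears the methylsulfonyl group and C7 bears a methyl group, and the two groups lie trans across C8-C7 as drawn. As drawn, from left to right, this step is a 1,3-dipolar cycloaddition of an azide to an alkene. The new bonds N2-C8 and N1-C7 close a five-membered ring, in which N2 keeps the ethyl group, C8 the sulfonyl group and C7 the methyl group. C8-C7 and N2-N9 each drop to a single bond.

The forecaster reasoned that two new single bonds in place of two pi bonds should release energy. It reasoned that the azide would give up stabilisation and that the ring would carry a weak nitrogen-nitrogen single bond, so the gain should stay moderate. The forecaster thought that the sulfonyl group should lower the barrier below that of an unactivated alkene. The methyl group on C7 was expected to offset part of that.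

The first number needed is the height of the saddle point. Energies are given in electronic energy at ωB97M-V/def2-TZVP//B3LYP-D3(BJ)/def2-SVP in the gas phase and a barrier is counted from the separated molecules, unless something else is named. That height comes out in the calculation as a barrier of 16.8 kcal/mol at ωB97M-V/def2-TZVP//B3LYP-D3(BJ)/def2-SVP in the gas phase, in electronic energy, above the separated molecules. The blind forecast of 18.0 kcal/mol for the barrier in electronic energy above the separated molecules at ωB97M-V/def2-TZVP//B3LYP-D3(BJ)/def2-SVP in the gas phase turned out 1.2 kcal/mol too high, which counts as a hit.

That figure is one of several for the same saddle point. Zero-point energy enters first, giving a barrier of 18.2 kcal/mol at ωB97M-V/def2-TZVP//B3LYP-D3(BJ)/def2-SVP in the gas phase, in electronic energy with zero-point energy, above the separated molecules. Enthalpy comes next, with a barrier of 17.5 kcal/mol at ωB97M-V/def2-TZVP//B3LYP-D3(BJ)/def2-SVP in the gas phase, in enthalpy, above the separated molecules. The free energy then stands at a barrier of 32.0 kcal/mol at ωB97M-V/def2-TZVP//B3LYP-D3(BJ)/def2-SVP in the gas phase, in free energy (harmonic, 1 atm), above the separated molecules. Low modes after Grimme give a barrier of 32.3 kcal/mol at ωB97M-V/def2-TZVP//B3LYP-D3(BJ)/def2-SVP in the gas phase, in free energy (low modes after Grimme, 1 atm), above the separated molecules. The standard state of a free energy for dissolved molecules is a reference concentration, the same for every species, while the two values just named refer to a reference pressure. Referred to that concentration, the harmonic treatment yields a barrier of 30.1 kcal/mol at ωB97M-V/def2-TZVP//B3LYP-D3(BJ)/def2-SVP in the gas phase, in free energy (harmonic, 1 M), above the separated molecules. With low modes after Grimme, the same reference yields a barrier of 30.4 kcal/mol at ωB97M-V/def2-TZVP//B3LYP-D3(BJ)/def2-SVP in the gas phase, in free energy (low modes after Grimme, 1 M), above the separated molecules.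

Turning to the level of theory, on the geometries optimised at B3LYP-D3(BJ)/def2-SVP, the saddle point's and those of the minima on both sides, the barrier in electronic energy above the separated molecules in the gas phase comes to 7.5 kcal/mol at B3LYP-D3(BJ)/def2-SVP, 18.9 kcal/mol at B3LYP/6-31G(d), 12.7 kcal/mol at M06-2X/6-31G(d), 7.2 kcal/mol at PBE0-D3(BJ)/def2-SVP and 16.8 kcal/mol at ωB97M-V/def2-TZVP. Each single-point level can also be set against the geometry's own. Set against B3LYP-D3(BJ)/def2-SVP, B3LYP/6-31G(d)//B3LYP-D3(BJ)/def2-SVP raises the barrier, counted from the separated molecules, by 11.4 kcal/mol; both barriers are in electronic energy in the gas phase. Likewise, set against B3LYP-D3(BJ)/def2-SVP, M06-2X/6-31G(d)//B3LYP-D3(BJ)/def2-SVP raises the barrier, counted from the separated molecules, by 5.2 kcal/mol; both barriers are in electronic energy in the gas phase. Finally, set against B3LYP-D3(BJ)/def2-SVP, PBE0-D3(BJ)/def2-SVP//B3LYP-D3(BJ)/def2-SVP moves the barrier, counted from the separated molecules, by 0.3 kcal/mol: the two values count as about the same; both barriers are in electronic energy in the gas phase.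

Solvent enters last, through continuum models. At B3LYP-D3(BJ)/def2-SVP, in electronic energy, a conductor-like polarizable continuum model of acetonitrile in place of the gas phase raises the barrier, counted from the separated molecules, by 3.8 kcal/mol. With the second model of that solvent, at B3LYP-D3(BJ)/def2-SVP, in electronic energy, the SMD (solvation model based on density) continuum model of acetonitrile in place of the gas phase raises the barrier, counted from the separated molecules, by 2.5 kcal/mol. Then, for the other solvent, at B3LYP-D3(BJ)/def2-SVP, in electronic energy, a conductor-like polarizable continuum model of toluene in place of the gas phase raises the barrier, counted from the separated molecules, by 2.2 kcal/mol. With its second model, at B3LYP-D3(BJ)/def2-SVP, in electronic energy, the SMD (solvation model based on density) continuum model of toluene in place of the gas phase raises the barrier, counted from the separated molecules, by 1.1 kcal/mol.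

The step has a -23.4 kcal/mol reaction energy at ωB97M-V/def2-TZVP//B3LYP-D3(BJ)/def2-SVP in the gas phase, in electronic energy, between the minima at the two ends of the path. It also has a -19.8 kcal/mol reaction energy at B3LYP-D3(BJ)/def2-SVP in the gas phase, in electronic energy, between the minima at the two ends of the path. The separated sides show a -32.5 kcal/mol reaction energy at ωB97M-V/def2-TZVP//B3LYP-D3(BJ)/def2-SVP in the gas phase, in electronic energy, between the separate, relaxed molecules of the two sides. The blind forecast of -27.0 kcal/mol for the reaction energy in electronic energy between the separate, relaxed molecules of the two sides at ωB97M-V/def2-TZVP//B3LYP-D3(BJ)/def2-SVP in the gas phase turned out 5.5 kcal/mol too high.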